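`COC(=O)c1ccc([N:9]([SiH3:6])[C:2](C)=[O:1])cc1`

Two bonds have to change hands here: Si6-O1 has to be made and Si6-N9 has to be broken, and the reaction as drawn is `COC(=O)c1ccc([N:9]([SiH3:6])[C:2](C)=[O:1])cc1>>COC(=O)c1ccc(/[N:9]=[C:2](\C)[O:1][SiH3:6])cc1`.

On the left stands an amide nitrogen, N9, holding three groups: the aromatic ring, the silyl group through Si6, and the acetyl group through C2. On the right N9 holds the ring and a double bond to C2, and the silyl group sits on O1. The silicon therefore travels from one end of the N9-C2-O1 unit to the other. Nothing joins the molecule and nothing leaves it, so the two structures are isomers, and both are neutral as drawn.

Now the bookkeeping at the central carbon. C2 starts with a double bond to O1 and a single bond to N9, and it ends with those two swapped. N9-C2 rises to a double bond. C2-O1 drops to a single bond. That makes four bonds to keep track of: one forms, one breaks, and two change their order.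

The rest of the molecule goes along for the ride. The aromatic ring carries the nitrogen and the ester group para to each other, and no bond of the ring or of the ester group changes. The methyl group on C2 keeps its place too. Silicon carries three hydrogens throughout, and its one bond to a heavier atom is the one that moves.

How high is the barrier for this move?

Energies are electronic, at B3LYP-D3(BJ)/def2-SVP; the barrier is counted from the minimum at the reactant end of the path; each number in a solvent rests on single points at the gas-phase geometries and is set against the gas phase; 0.5 kcal/mol or less counts as about the same.

The calculation gives the move of Si6 from N9 to O1 a barrier of 11.7 kcal/mol in the gas phase.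

The conductor-like model raises the barrier by 0.2 kcal/mol in acetonitrile and raises it by 0.1 kcal/mol in toluene: both count as about the same as in the gas phase.

SMD lowers the barrier by 0.5 kcal/mol in acetonitrile and lowers it by 0.2 kcal/mol in toluene: both count as about the same as in the gas phase.

For acetonitrile SMD leaves the barrier 0.7 kcal/mol below the conductor-like model's, the larger of the two gaps between the models.

The charges are IAO charges.

The labelled atoms are Si6, the silicon of the silyl group, N9, the nitrogen on the ring, C2, the carbonyl carbon of the acetyl group, and O1, its oxygen; at them Si6-O1 forms, Si6-N9 breaks, N9-C2 rises to a double bond and C2-O1 drops to a single bond.

At the transition state the labelled atoms bear about as much charge, signs aside, as at the reactant end of the path.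

Take 100 steps computed alike whose labelled atoms bear about as much charge, signs aside, at the transition state: acetonitrile in the conductor-like model lowers the barrier in 46 of them, leaves it about the same in 36 and raises it in 18; this step is among the 36 with about the same barrier; in SMD acetonitrile leaves this step's barrier about the same.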